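`N#Cc1ccc([C:6](=[CH2:3])/[CH:4]=[CH:5]\[CH3:9])cc1`

I start with what hangs on the carbons that take part. C6 carries a benzene ring, and that ring has a cyano group on the carbon opposite the point of attachment. C6 holds no hydrogen of its own. C3, next to it, is a bare methylene end. C4 and C5 each hold one hydrogen and no other group. C9, on C5, is a methyl group, and one of its three hydrogens is named H9. These five carbons make one chain, running C3, C6, C4, C5, C9, and the benzene ring is its single branch. The whole change as drawn is `N#Cc1ccc([C:6](=[CH2:3])/[CH:4]=[CH:5]\[CH3:9])cc1>>N#Cc1ccc(/[C:6]([CH3:3])=[CH:4]/[CH:5]=[CH2:9])cc1`. The step drawn here, read from left to right, is a [1,5]-sigmatropic hydrogen shift.

In the starting material the chain is a diene: C6-C3 and C5-C4 are the double bonds, and C4-C6 is the single bond between them. As drawn, C9 and C6 stand on the same side of C5-C4. H9 travels from one end of the chain to the other. The H9-C9 bond breaks and the H9-C3 bond forms. Inside the chain the double bonds move over by one position: C4-C6 rises to a double bond, C9-C5 rises to a double bond, C6-C3 drops to a single bond and C5-C4 drops to a single bond. No bond of the benzene ring or of the cyano group changes, and the ring stays on C6 from one side of the arrow to the other. C6 stands next to the end that receives H9.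

The product is again a diene. C3 is now a methyl group on C6, and C9 is a methylene end on C5. C6 therefore carries the ring and a methyl group, and C4 carries a vinyl group made of C5 and C9. As drawn, that vinyl group stands on the same side of the C4-C6 double bond as C3, across from the ring. Each side of the arrow holds the same ring, one methyl group and one methylene end.

Counted from the minimum at the reactant end of the path, the energies are electronic, at B3LYP-D3(BJ)/def2-SVP in the gas phase; how far a bond has come is measured by the share made of its change in Wiberg bond order from end to end of the path. The barrier comes to 32.3 kcal/mol, the reaction energy to 0.0 kcal/mol. The saddle point in numbers: H9-C3 1.43 Å (bond order 0.47) and H9-C9 1.43 Å (bond order 0.46). On the mean the two forming and breaking bonds have come 50% of their way at the saddle point; the 508 steps of its class computed alike show a median of 49%, eight of ten between 47% and 51%: this step lies at the upper edge of that span, within a point of its end. Up to a reaction energy of -3.4 kcal/mol, their median, these steps make up the half with the lower reaction energies, with saddle points at a median of 49%; the other half at 50%: within a point of each other: in this class the two halves do not part; this step is of the half with the higher reaction energies. Over 87 classes computed alike the classes' saddle points lie at a median of 27% in the most downhill third of the classes, by their median reaction energies (-107.9 kcal/mol to -31.5 kcal/mol), of 39% in the middle third and of 51% in the third at the uphill end (-9.5 kcal/mol to +39.7 kcal/mol); this step's class, at -3.4 kcal/mol, stands in the last third; for related steps textbooks know this direction, the more downhill the earlier the saddle point, as the Hammond postulate. In this step's class the bonds have come within 2 points of the class's median in eight of ten or more of the steps: so much to allow for on a next step of the class.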